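A: The forecaster saw this reaction, `c1cc2c(c(C3C[C@H](c4cc[cH:1][cH:4][c:3]4OC)N(N=3)C(Nc3cc(c(c(OC)c3)OC)OC)=S)ccc2cc1)O.[CH3:2]>>C1(=NN([C@H](C1)C1=CC=[CH:1][C@H:4]([CH3:2])[C:3]1OC)C(=S)Nc1cc(OC)c(OC)c(OC)c1)c1ccc2c(c1O)cccc2`, along with the bonds that change, the level, the medium and what was asked. It saw no number of the calculation.

B: What does the drawing give it to work with?

A: The drawing shows an attack of a small carbon radical at a ring carbon of a six-membered aromatic ring. The methyl carbon C2 forms a new bond to C4. In the ring, C4 is bonded to C1 and C3, and C3 carries the methoxy group.

B: Then how did the forecaster reason toward a barrier?

A: The forecaster reasoned that the methyl radical is small and reactive. It expected an early transition state. The forecaster argued that the new carbon-carbon bond would only partly repay the lost aromatic stabilization, so a real electronic barrier should remain.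

B: Did the substituents enter that estimate?

A: The forecaster thought that the oxygen lone pair on the methoxy group would slightly stabilize the developing radical. It also judged the ring to be somewhat electron rich, and thought both effects should lower the barrier a little, though it was probably mistaken to count electron richness as a help, since the mildly nucleophilic methyl radical tends to prefer electron-poor rings. The neighbouring methoxy group might add a small penalty, it reasoned.

B: That covers the electronic part. What about free energy?

A: The forecaster reasoned that bringing two molecules together would add an entropic cost. It expected new soft modes at the transition state to offset part of that cost.

B: And the forming bond?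

A: The forecaster reasoned that an early transition state would leave C4-C2 long.

B: Now the calculation. What is the basis of its numbers?

A: For the energies, gas-phase free energy (Grimme's treatment of low modes, 1 atm and 298 K) is meant, measured from the separated molecules. Behind both geometries and energies stands a neural network potential, OrbMol v2.

B: What is the barrier?

A: The computation returns a 20.7 kcal/mol barrier. The blind guess of 17.5 kcal/mol for the barrier lies 3.2 kcal/mol under the calculated value. The barrier belongs to one starting conformer.

B: And the overall energy of the step?

A: The two sides differ by a -1.1 kcal/mol reaction energy, between the separate, relaxed molecules of the two sides.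

B: Where do the ring bonds at C4 stand?

A: The reactant has C3-C4 at 1.39 Å in the path's first minimum and C4-C1 at 1.39 Å at the reactant end. The transition state shows C3-C4 of length 1.41 Å in the transition structure and C4-C1 at 1.42 Å at the saddle point. The product has a C3-C4 distance of 1.50 Å at the product end and C4-C1 at 1.50 Å at the product end.

B: What about the new bond?

A: In the product, the optimised structure has a C4-C2 separation of 1.55 Å in the path's last minimum. The saddle point has C4-C2 of length 2.15 Å at the saddle. The guess of 2.29 Å for C4-C2 is 0.14 Å longer than the calculated value. The potential imitates ωB97M-V in def2-TZVPD. One shift fitted to DFT on similar steps raised the energy of the separated reactants by four tenths of a kcal/mol.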